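`FC(F)(F)OC[C@@:5]1([Cl:8])[N:3]=[N:2]1>>FC(F)(F)OC[C:5][Cl:8].[N:3]#[N:2]`

`C[Si](C)(C)OC[C@:5]1([Cl:8])[N:3]=[N:2]1>>C[Si](C)(C)OC[C:5][Cl:8].[N:3]#[N:2]`

As drawn, from left to right, either reaction is a loss of dinitrogen from a diazirine to a carbene.

What stays the same in both reactions is the reacting core. Each reactant holds a three-membered diazirine ring of C5, N2 and N3, with a double bond between the two nitrogens. C5 is the only carbon of the ring, and outside the ring it bears the chlorine Cl8 and a methylene carbon. In the trifluoromethoxy member and the trimethylsiloxy member alike, the bonds C5-N3 and C5-N2 break, and no bond forms as drawn. N2 and N3 leave as one molecule, their bond drawn double in the ring and triple in the product. C5 keeps Cl8 and the methylene carbon, and these two bonds make it the carbene centre. The one group that is changed is the substituent on the methylene carbon: a trifluoromethoxy group in the trifluoromethoxy member, a trimethylsiloxy group in the trimethylsiloxy member. The methylene carbon is bonded to C5, so the group stands on the atom next to C5, and none of its own bonds is among those that break. Within the group, the oxygen carries a carbon with three fluorines in one member and a silicon with three methyl groups in the other. The products are dinitrogen and a chlorocarbene that retains the changed group.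

The level and the medium stay the same throughout: B3LYP-D3(BJ)/def2-SVP, in the gas phase; each structure is optimised at B3LYP-D3(BJ)/def2-SVP, and the harmonic frequencies are computed on it at the same level; for either member a barrier is the height above the reactant at its lowest located minimum; at 1.0 kcal/mol or less a gap counts as too close to call; to get the zero-point-corrected energy, the harmonic vibrations' zero-point energy is added to the electronic energy.

In electronic energy the barrier is 31.8 kcal/mol for the trifluoromethoxy member and 32.9 kcal/mol for the trimethylsiloxy member; the gap is 1.1 kcal/mol, and the lower barrier is the trifluoromethoxy member's.

In the zero-point-corrected energy the calculation gives 29.5 kcal/mol for the trifluoromethoxy member and 30.5 kcal/mol for the trimethylsiloxy member; at 1.0 kcal/mol apart the two are too close to call.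

The change from electronic energy to the zero-point-corrected energy moves the trifluoromethoxy member's barrier by -2.3 kcal/mol and the trimethylsiloxy member's by -2.4 kcal/mol; with its sign, as the trimethylsiloxy member's barrier less the trifluoromethoxy member's, the gap reads +1.1 kcal/mol and then +1.0 kcal/mol: a move of 0.1 kcal/mol.

Among 102 counted pairs that 78 reactions of the class form, the median size of a barrier's move is 2.3 kcal/mol, that of a gap's move 0.1 kcal/mol; 0.2 kcal/mol or less is the move of eight gaps in ten; of the 60 pairs whose gap is called in electronic energy, the order in the zero-point-corrected energy is the same in 58, the reverse in none and too close to call in 2; the count takes in this pair too.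

For a further pair of this class, the gap in electronic energy stands for the gap in the zero-point-corrected energy, give or take 0.2 kcal/mol in eight cases of ten; a barrier by itself moves by 2.3 kcal/mol in the median, at least twice as far as a gap (0.1 kcal/mol); the 0.2 kcal/mol comes from the spread of the gaps' moves and says nothing of the error of the harmonic treatment.

Worked on this pair: a move of 0.1 kcal/mol, within the allowance of 0.2 kcal/mol; the pair's order, called in electronic energy, comes too close to call in the zero-point-corrected energy.

How often such an estimate holds was counted on some computed cases of the class; for further cases it may hold less often.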